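`Br[C:4]#[N+:2][O-:9].CC[C:7](C)=[CH2:3]`

Let us draw the ring in which the bonds change: C4, N2, O9, C3 and C7, five reacting atoms at the saddle point. Three of them come from `[O-:9][N+:2]#[C:4]Br`, where C4 carries the bromine, N2 bears the positive formal charge and O9 the negative one. The other two come from `[CH2:3]=[C:7](C)CC`, where C7 holds a methyl and an ethyl group and C3 is the methylene end.

Now we read the product, `CC[C@:7]1(C)[CH2:3][O:9][N:2]=[C:4]1Br`. C4-C7 forms and O9-C3 forms, which makes two new bonds. C4-N2 drops to a double bond, and C7-C3 drops to a single bond. C7 ends with four different neighbours, so it becomes a stereocentre. In the orientation drawn here, the substituted carbon of the alkene joins the carbon bearing bromine, and the methylene end goes to oxygen.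

What do we want to know? How high is the saddle point above the two molecules, what does the ring closure give back, and how does each answer depend on the level at which the energy is evaluated?

We need a convention before any energy goes on the board: what follows is electronic energy at B3LYP-D3(BJ)/def2-SVP in the gas phase wherever nothing else is named, with each barrier counted from the separated molecules. The saddle point and the minima on both sides were optimised there, and every other level is a single point on those structures.

At the geometry's own level we write down a 7.7 kcal/mol barrier in electronic energy above the separated molecules at B3LYP-D3(BJ)/def2-SVP in the gas phase. For the product side the calculation finds a reaction energy of -50.3 kcal/mol in electronic energy between the separate, relaxed molecules of the two sides at B3LYP-D3(BJ)/def2-SVP in the gas phase.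

We turn next to the level without the dispersion term and with the other small basis set, which yields a 12.5 kcal/mol barrier in electronic energy above the separated molecules at B3LYP/6-31G(d)//B3LYP-D3(BJ)/def2-SVP in the gas phase. As for the shift, set against B3LYP-D3(BJ)/def2-SVP, B3LYP/6-31G(d)//B3LYP-D3(BJ)/def2-SVP raises the barrier, counted from the separated molecules, by 4.8 kcal/mol, both in electronic energy in the gas phase. Its product side comes out as a reaction energy of -47.5 kcal/mol in electronic energy between the separate, relaxed molecules of the two sides at B3LYP/6-31G(d)//B3LYP-D3(BJ)/def2-SVP in the gas phase.

Then we take the triple-zeta partner of the starting level, and we obtain a 9.6 kcal/mol barrier in electronic energy above the separated molecules at B3LYP-D3(BJ)/def2-TZVP//B3LYP-D3(BJ)/def2-SVP in the gas phase. Here, set against B3LYP-D3(BJ)/def2-SVP, B3LYP-D3(BJ)/def2-TZVP//B3LYP-D3(BJ)/def2-SVP raises the barrier, counted from the separated molecules, by 1.9 kcal/mol, both in electronic energy in the gas phase. Alongside it stands a reaction energy of -46.8 kcal/mol in electronic energy between the separate, relaxed molecules of the two sides at B3LYP-D3(BJ)/def2-TZVP//B3LYP-D3(BJ)/def2-SVP in the gas phase.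

One level remains, and its single points put on the board a 13.0 kcal/mol barrier in electronic energy above the separated molecules at ωB97M-V/def2-TZVP//B3LYP-D3(BJ)/def2-SVP in the gas phase. Its ring closure has a reaction energy of -57.4 kcal/mol in electronic energy between the separate, relaxed molecules of the two sides at ωB97M-V/def2-TZVP//B3LYP-D3(BJ)/def2-SVP in the gas phase. For the barrier, set against B3LYP-D3(BJ)/def2-SVP, ωB97M-V/def2-TZVP//B3LYP-D3(BJ)/def2-SVP raises the barrier, counted from the separated molecules, by 5.3 kcal/mol, both in electronic energy in the gas phase.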